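Question: in `CC(C)(C)[C:7]([N:1](C)[CH2:6][CH:3]=[CH2:8])=[CH2:2]>>CC(C)(C)/[C:7](=[N:1]/C)[CH2:2][CH2:8][CH:3]=[CH2:6]`, does the charge of the amine nitrogen, or that of one of the carbons around it, change most on the way to the transition state?

Answer. The reactant `CC(C)(C)[C:7]([N:1](C)[CH2:6][CH:3]=[CH2:8])=[CH2:2]` is an enamine whose nitrogen bears a methyl group, an allyl group and a vinyl carbon that also holds a tert-butyl group. The product `CC(C)(C)/[C:7](=[N:1]/C)[CH2:2][CH2:8][CH:3]=[CH2:6]` is an imine with a butenyl chain. As drawn, C2-C8 forms and N1-C6 breaks, and the reacting atoms make up a ring of six atoms, a boat, at the transition state.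

In e, and in the order reactant end of the path, transition state, product end, the labelled atoms bear these IAO charges, at B3LYP-D3(BJ)/def2-SVP: C2 -0.41, -0.33, -0.27; C7 0.10, 0.14, 0.17; N1 -0.19, -0.29, -0.29; C6 -0.13, -0.20, -0.29; C3 -0.14, -0.16, -0.12; C8 -0.30, -0.24, -0.23.

N1 is the nitrogen that joins the methyl group, the allyl methylene C6 and the vinyl carbon C7, and on the way to the transition state N1 has become more negative by 0.10 e: the largest such shift among the labelled atoms. Of the whole shift in charge on the labelled atoms the larger part lies before the transition state.

Again reactant end, transition state, product end of the path: the Wiberg orders (IAO basis, at B3LYP-D3(BJ)/def2-SVP) of the bonds that change: C2-C8 0.00, 0.31, 0.98; N1-C6 1.00, 0.39, 0.00; C7-N1 1.12, 1.41, 1.90; C6-C3 1.01, 1.43, 1.97; C2-C7 1.79, 1.49, 0.99; C3-C8 1.97, 1.53, 1.03.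

N1-C6 ties the nitrogen to the allyl methylene, whereas C2-C8 links the methylene end of the enamine with the methylene end of the allyl group; among the bonds that form or break the one furthest along at the transition state is N1-C6, which breaks, at 61% of its change in bond order; the one least far along is C2-C8, which forms, at 31%. The transition state has a single imaginary frequency of 436i cm-1; of the stretching of the two forming and breaking bonds in that mode N1-C6 makes up the largest share, 54%. Two of the changing bonds end at the nitrogen, one to the allyl group and one to the carbon that bears the tert-butyl group. Added up over the changing bonds that end at one atom, the Wiberg orders at the reactant end of the path, at the transition state and at the product end come to: N1 (N1-C6 and C7-N1): 2.12, 1.80, 1.90, lowest at the transition state.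

For this passage from the enamine to the imine the calculation gives a 43.6 kcal/mol barrier in electronic energy above the reactant at its lowest located minimum at ωB97M-V/def2-TZVP//B3LYP-D3(BJ)/def2-SVP in the gas phase.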